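`CC(=O)/[CH:9]=[N+:7](/C)[O-:1].CC(=O)[C:6](C)=[CH2:3]`

Start with the drawing. C9 carries an acetyl group and a hydrogen and is double-bonded to N7, which holds a methyl group and O1, with a formal plus charge on N7 and a formal minus charge on O1. In the other molecule, C6 carries a methyl group and an acetyl group and is double-bonded to C3, a bare methylene end. The reaction as drawn is `CC(=O)/[CH:9]=[N+:7](/C)[O-:1].CC(=O)[C:6](C)=[CH2:3]>>CC(=O)[C@@H:9]1[N:7](C)[O:1][C@:6](C)(C(C)=O)[CH2:3]1`

The step drawn here, read from left to right, is a 1,3-dipolar cycloaddition of a nitrone to an alkene.

C9-C3 and O1-C6 form in the same step, while C9-N7 and C3-C6 each drop to a single bond. The product is a five-membered ring holding C9, N7, O1, C6 and C3.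

The forecaster reasoned that both partners were electron-poor, with an acetyl group on each. It judged the frontier-orbital match to be somewhat weaker than for a plain nitrone with an electron-poor alkene. The barrier should then sit a little above the lowest values for such cycloadditions. The forecaster reasoned that trading two pi bonds for two sigma bonds should be strongly downhill. It expected the new ring, the weak oxygen-nitrogen single bond and the quaternary C6 to take back some of that gain.

For the numbers that come next, unless the sentence names something else, read every energy as electronic energy at ωB97M-V/def2-TZVP on geometries from B3LYP-D3(BJ)/def2-SVP in the gas phase and every barrier as measured from the separated molecules. The path computed for this step runs through the exo saddle point. The saddle point comes out with a barrier that comes to 11.7 kcal/mol above the separated molecules, in electronic energy at ωB97M-V/def2-TZVP//B3LYP-D3(BJ)/def2-SVP in the gas phase. The blind forecast of 16.0 kcal/mol for the barrier in electronic energy above the separated molecules at ωB97M-V/def2-TZVP//B3LYP-D3(BJ)/def2-SVP in the gas phase lies 4.3 kcal/mol over the calculated value.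

The choice of method comes next. Level after level on the same structures (the saddle point and the minima on both sides, from B3LYP-D3(BJ)/def2-SVP), the barrier in electronic energy above the separated molecules in the gas phase reads 6.0 kcal/mol at B3LYP-D3(BJ)/def2-SVP, 10.4 kcal/mol at M06-2X/6-311+G(d,p), 10.3 kcal/mol at PBE0-D3(BJ)/def2-TZVP, 11.2 kcal/mol at ωB97X-D/6-311+G(d,p) and 11.7 kcal/mol at ωB97M-V/def2-TZVP. Now take the methods one at a time. Set against B3LYP-D3(BJ)/def2-SVP, M06-2X/6-311+G(d,p)//B3LYP-D3(BJ)/def2-SVP raises the barrier, counted from the separated molecules, by 4.4 kcal/mol; both barriers are in electronic energy in the gas phase. In the same way, set against B3LYP-D3(BJ)/def2-SVP, PBE0-D3(BJ)/def2-TZVP//B3LYP-D3(BJ)/def2-SVP raises the barrier, counted from the separated molecules, by 4.3 kcal/mol; both barriers are in electronic energy in the gas phase. For the third method, set against B3LYP-D3(BJ)/def2-SVP, ωB97X-D/6-311+G(d,p)//B3LYP-D3(BJ)/def2-SVP raises the barrier, counted from the separated molecules, by 5.2 kcal/mol; both barriers are in electronic energy in the gas phase.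

Then comes the solvent, with two solvents and two models for each. Going from the gas phase to a conductor-like polarizable continuum model of acetonitrile at B3LYP-D3(BJ)/def2-SVP, in electronic energy, raises the barrier, counted from the separated molecules, by 2.4 kcal/mol, and going from the gas phase to the SMD (solvation model based on density) continuum model of acetonitrile at B3LYP-D3(BJ)/def2-SVP, in electronic energy, raises the barrier, counted from the separated molecules, by 2.3 kcal/mol. The second solvent gets the same treatment. Going from the gas phase to a conductor-like polarizable continuum model of toluene at B3LYP-D3(BJ)/def2-SVP, in electronic energy, raises the barrier, counted from the separated molecules, by 1.4 kcal/mol, and going from the gas phase to the SMD (solvation model based on density) continuum model of toluene at B3LYP-D3(BJ)/def2-SVP, in electronic energy, raises the barrier, counted from the separated molecules, by 2.3 kcal/mol.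

Where does the step lead? The path ends with a reaction energy of -26.5 kcal/mol between the minima at the two ends of the path, in electronic energy at ωB97M-V/def2-TZVP//B3LYP-D3(BJ)/def2-SVP in the gas phase. The calculation also offers a reaction energy of -17.9 kcal/mol between the minima at the two ends of the path, in electronic energy at B3LYP-D3(BJ)/def2-SVP in the gas phase. The two sides show a reaction energy of -33.0 kcal/mol between the separate, relaxed molecules of the two sides, in electronic energy at ωB97M-V/def2-TZVP//B3LYP-D3(BJ)/def2-SVP in the gas phase. On the overall energy change, the blind forecast of -27.0 kcal/mol for the reaction energy in electronic energy between the separate, relaxed molecules of the two sides at ωB97M-V/def2-TZVP//B3LYP-D3(BJ)/def2-SVP in the gas phase lies 6.0 kcal/mol over the calculated value.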